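Student: What happens, bond by bond, in `C1C[N+:5]([O-:2])=[CH:6]C1.COC(=O)[C:9](C(F)(F)F)=[O:3]>>COC(=O)[C@@:9]1(C(F)(F)F)[O:2][N:5]2CCC[C@@H:6]2[O:3]1`?

Tutor: Start with the bonds. C6-O3 and O2-C9 have to form. C6-N5 drops to a single bond, and O3-C9 drops to a single bond. The step drawn here, read from left to right, is a 1,3-dipolar cycloaddition of a nitrone to a carbonyl group. Partner A is `[O-:2][N+:5]1=[CH:6]CCC1`, which bears O2, N5 and C6, and partner B is `COC(=O)[C:9](=[O:3])C(F)(F)F`, which bears O3 and C9.

Now look at the reacting atoms. O2 is the negatively charged oxygen on N5, which carries the positive charge, and N5 stands in a five-membered ring. C6 bears one hydrogen and a ring methylene. C9 bears the trifluoromethyl group and the ester group.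

How long are the new bonds at the transition state? The optimised structure has C6-O3 at 1.94 Å and O2-C9 at 1.73 Å at the transition state. The product has C6-O3 at 1.45 Å at the product end of the path and O2-C9 at 1.44 Å.

To follow the electrons, we need a scale: the charges are IAO charges and the bond orders are of Wiberg's kind, in the IAO basis, at B3LYP-D3(BJ)/def2-SVP. How far has each new bond come? C6-O3 has made 39% of its change in bond order at the transition state, and O2-C9 has made 55% of its change in bond order. What remains of the two old double bonds? The structure shows a C6-N5 bond order of 1.38 and an O3-C9 bond order of 1.35. On average the two forming bonds stand at 47% of their change in bond order, and the transition state is central. The path runs in one stage.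

Which partner gives electrons to the other? The gap from the HOMO of partner B to the LUMO of partner A at B3LYP-D3(BJ)/def2-SVP, 7.7 eV, is larger than the gap from the HOMO of partner A to the LUMO of partner B at B3LYP-D3(BJ)/def2-SVP, 2.7 eV. At the transition state, partner A has given up 0.28 e of charge at the transition state, and partner B has taken up 0.28 e of charge at the transition state.

Now we can turn to energies, and energies are given in electronic energy with zero-point energy at ωB97X-D/def2-TZVP//B3LYP-D3(BJ)/def2-SVP in the gas phase, unless something else is named, and a barrier is counted from the separated molecules. What does it cost to bend each partner into shape? The electronic distortion energy of partner A at B3LYP-D3(BJ)/def2-SVP in the gas phase, 22.6 kcal/mol, is larger than that of partner B, 17.4 kcal/mol. Against that cost stands an electronic interaction energy of -51.6 kcal/mol between the two distorted partners at the transition state at B3LYP-D3(BJ)/def2-SVP in the gas phase.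

How high is the barrier? The step has a -3.1 kcal/mol barrier in electronic energy with zero-point energy above the separated molecules at ωB97X-D/def2-TZVP//B3LYP-D3(BJ)/def2-SVP in the gas phase. The same saddle point also carries an 8.4 kcal/mol barrier in electronic energy with zero-point energy above the complex of the two partners at ωB97X-D/def2-TZVP//B3LYP-D3(BJ)/def2-SVP in the gas phase.

And where does the step end? It ends with a reaction energy of -19.8 kcal/mol in electronic energy with zero-point energy between the separate, relaxed molecules of the two sides at ωB97X-D/def2-TZVP//B3LYP-D3(BJ)/def2-SVP in the gas phase.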